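In the ylide `C[C:5]#[N+:3][CH2-:1]`, a methyl group sits on C5, while C1 at the far end is a methylene carbon with two hydrogens. In the alkyne `COc1ccccc1[C:7]#[C:2]C`, C2 carries a methyl group, and C7 carries a phenyl ring with a methoxy group on the ring carbon next to the point of attachment. The product is `COc1ccccc1[C:7]1=[C:2](C)[CH2:1][N:3]=[C:5]1C`. The step drawn here, read from left to right, is a 1,3-dipolar cycloaddition of a nitrile ylide to an alkyne.

The ylide is a chain of three atoms, C5, N3 and C1, with a carbon-nitrogen triple bond at N3, a formal positive charge on N3 and a formal negative charge on C1. The alkyne contributes its two triply bonded carbons, C7 and C2. The product is a single neutral molecule with no formal charges, built around a five-membered ring of four carbons and one nitrogen. Two bonds are new on the product side. C5-C7 forms between the methyl-bearing carbon of the ylide and the aryl-bearing carbon of the alkyne. C1-C2 forms between the methylene end of the ylide and the methyl-bearing carbon of the alkyne. No bond breaks as drawn. C7-C2 is a double bond in the product, and the carbon-nitrogen link at N3 is drawn as a double bond there. In the ring, C1 stands between C2 and N3 as the one saturated ring carbon, and each of the other three ring carbons carries one substituent.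

Both levels are run on one set of geometries, from B3LYP-D3(BJ)/def2-SVP; the comparison is of electronic energies in the gas phase; reaction energies are differences between the separate, relaxed molecules of the two sides. The reaction energy of this step is -81.4 kcal/mol at B3LYP/def2-SVP, -91.2 kcal/mol at B3LYP-D3(BJ)/def2-SVP; the shift is -9.8 kcal/mol. For this class (296 counted steps), the shift has its median at -7.3 kcal/mol; -9.4 kcal/mol to -5.8 kcal/mol holds eight of ten; among those counted, this step lies under that span. With a further step of this class in hand, take 7.3 kcal/mol off the value at B3LYP/def2-SVP, and the result estimates its reaction energy at B3LYP-D3(BJ)/def2-SVP, allowing 2.1 kcal/mol, as far as that span reaches from the median; that margin is on the change of level alone. On this step: -81.4 kcal/mol less 7.3 kcal/mol gives -88.7 kcal/mol; at B3LYP-D3(BJ)/def2-SVP the calculation gives -91.2 kcal/mol; 2.5 kcal/mol apart, outside the margin.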